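`N#CC[C:3](CC#N)=[S+:5][O-:4].C[C:7]#[C:1]Br>>C[C:7]1=[C:1](Br)[O:4][S:5][C:3]1(CC#N)CC#N`

`C[C:3](C)=[S+:5][O-:4].C[C:7]#[C:1]Br>>C[C:3]1(C)[S:5][O:4][C:1](Br)=[C:7]1C`

As drawn, from left to right, either reaction is a 1,3-dipolar cycloaddition of a sulfine (a thiocarbonyl oxide) to an alkyne.

One thing changes between the two drawings: the two methyl groups on C3 in the methyl member are two cyanomethyl groups in the cyanomethyl member. Each cyanomethyl group is a methylene carrying a cyano group, and the methylene is the carbon bonded to C3. The changed groups therefore sit directly on a reacting atom, with each cyano group one atom away from it.

The rest of the drawing is shared. C3 is double-bonded to S5, and S5 carries O4, with a plus charge on sulfur and a minus charge on oxygen: this is the sulfine. The alkyne partner has a triple bond between C7, which bears a methyl group, and C1, which bears bromine. Two bonds form, C3-C7 and O4-C1, and no bond breaks as drawn. C3-S5 drops to a single bond. C7-C1 is drawn as a double bond in the product. The charges on S5 and O4 are gone from the drawing. Each product is a five-membered ring of C3, C7, C1, O4 and S5. In it, C3 still bears its pair of groups, C7 its methyl group and C1 its bromine.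

Both kinds of energy rest on the geometries computed at B3LYP-D3(BJ)/def2-SVP, and the harmonic frequencies are computed there too; the two barriers have one kind of zero: the separated molecules; the level B3LYP-D3(BJ)/def2-SVP and the gas phase hold for every barrier here; no lower barrier is named where the two lie within 1.0 kcal/mol; 298.15 K and 1 atm, ideal gas, are the conditions of the free energies; at the saddle point the two molecules move as one: of two molecules' translation and rotation only one molecule's is left, and the free energy counts that loss where the electronic energy does not.

In electronic energy, the cyanomethyl member has a barrier of 15.4 kcal/mol and the methyl member one of 16.9 kcal/mol; the cyanomethyl member's is the lower by 1.5 kcal/mol.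

The barriers in free energy are 28.8 kcal/mol for the cyanomethyl member and 30.1 kcal/mol for the methyl member: the two lie 1.3 kcal/mol apart, and the cyanomethyl member has the lower barrier.

Between electronic energy and free energy the two barriers move by +13.4 kcal/mol (the cyanomethyl member) and +13.2 kcal/mol (the methyl member); the gap between the two, counted as the methyl member's barrier less the cyanomethyl member's, changes from +1.5 kcal/mol to +1.3 kcal/mol, by 0.2 kcal/mol.

Across 562 counted pairs of 457 reactions in this class, by size, the median move is 13.5 kcal/mol for a barrier and 0.4 kcal/mol for a gap, and eight gaps of ten move by 0.7 kcal/mol or less; among the 276 pairs with a called gap in electronic energy the order is the same in free energy for 221, the other way round for none and too close to call for 55; the count holds this pair too.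

For a further pair of this class, the gap in free energy is estimated as the gap in electronic energy, plus or minus 0.7 kcal/mol in eight cases of ten; against a gap's 0.4 kcal/mol, a barrier's own median move is 13.5 kcal/mol: twice as much or more; these numbers are on the change of the kind of energy alone, not on how true the harmonic treatment is.

This pair's gap moves by 0.2 kcal/mol, within the 0.7 kcal/mol that eight of ten keep; the order of the two holds, with the cyanomethyl member the lower in electronic energy as in free energy.

How often such an estimate holds was counted on some computed cases of the class; for further cases it may hold less often.

A basis as small as def2-SVP describes oxidised sulfur poorly. The electronic barriers are better taken from ωB97M-V/def2-TZVP, which on the same geometries gives 25.6 kcal/mol for the cyanomethyl member and 26.4 kcal/mol for the methyl member.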